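What happens to the bonds in `C[c:4]1[n:3][n:1][n:2](C(F)(F)F)[n:5]1>>C[C:4]#[N+:5][N-:2]C(F)(F)F.[N:3]#[N:1]`?

Two bonds have to break, C4-N3 and N2-N1, and no new bond has to be made between atoms that start apart.

The step drawn here, read from left to right, is a loss of dinitrogen from a 2-substituted tetrazole to a nitrile imine.

The reactant is a five-membered ring of one carbon and four nitrogens, and read round it the atoms run C4, N3, N1, N2, N5 and back to C4. C4 carries a methyl group. N2 carries a trifluoromethyl group, attached through its carbon. The two breaks cut the ring into two pieces. One piece is the pair N1 and N3, neighbours in the ring, which leave as the small molecule `N#N`, drawn with a triple bond between them. The other piece is the open chain `C[C:4]#[N+:5][N-:2]C(F)(F)F`, where the methyl group stands on C4, C4 is triply bonded to N5, and N5 is bonded to N2, which holds the trifluoromethyl group. The reactant as drawn has no formal charge on any atom. In the open chain, N5 bears a formal plus charge and N2 a formal minus charge.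

All barriers rest on electronic energies from B3LYP-D3(BJ)/def2-SVP; the structures are the gas-phase ones throughout, and a solvent model is laid on them in single-point calculations; as its zero a barrier has the reactant at its lowest located minimum. This step has a barrier of 31.2 kcal/mol in a conductor-like polarizable continuum model of acetonitrile and one of 31.6 kcal/mol in the SMD (solvation model based on density) continuum model of acetonitrile, a shift of +0.4 kcal/mol with the change of model. Among the steps counted for the class, 274 in all, a median shift of +1.1 kcal/mol is found, and a span of +0.7 kcal/mol to +1.3 kcal/mol for eight of ten; this step is one of the counted; it lies below that span. Should a further step of the class come up, to get the barrier in the SMD model of acetonitrile, add 1.1 kcal/mol to the one in the conductor-like model of acetonitrile, plus or minus 0.4 kcal/mol (so far does the span reach from its median); no error of a continuum model is in that margin, only the spread of the shift. This step's barrier by the rule is 31.2 kcal/mol plus 1.1 kcal/mol, which is 32.3 kcal/mol; the calculation in the SMD model of acetonitrile gives 31.6 kcal/mol, and that leaves 0.7 kcal/mol, outside the margin; the barrier in the conductor-like model of acetonitrile, left as it is, lies 0.4 kcal/mol from the value computed in the SMD model of acetonitrile: nearer than the rule's estimate.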